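Which groups sit on or next to the reacting atoms of `C[C:2](=[CH2:3])[C-:9](c1cccc(F)c1)[N+:4](C)=[CH2:8]>>C[C:2]1=[C:9](c2cccc(F)c2)[N:4](C)[CH2:8][CH2:3]1`? C9 carries a formal negative charge and a fluorophenyl group, with the fluorine meta to the ring carbon bonded to C9; it is also bonded to C2 and N4. N4 carries a formal positive charge and a methyl group, and a double bond joins it to the methylene carbon C8. C2 bears a methyl group and a double bond to the methylene carbon C3.

As drawn, from left to right, this step is a 1,5-electrocyclisation of a C-vinyl azomethine ylide.

Which bonds change? C8-C3 forms and joins the two methylene ends. C9-C2 rises to a double bond. N4-C8 drops to a single bond, and C2-C3 drops to a single bond.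

What does the product contain? Its ring has five members: C2, C9, N4, C8 and C3. N4 bears three single bonds, and neither it nor C9 carries a formal charge.

Every structure stays as optimised in the gas phase; a solvent model changes the energy alone; every barrier is taken from the reactant at its lowest located minimum; the barriers told here are electronic energies, all at B3LYP-D3(BJ)/def2-SVP. In a conductor-like polarizable continuum model of acetonitrile this step's barrier is 11.0 kcal/mol; in the SMD (solvation model based on density) continuum model of acetonitrile it is 10.4 kcal/mol, a shift of -0.6 kcal/mol with the change of model. Among the steps counted for the class, 169 in all, this change of model moves the barrier by -0.5 kcal/mol in the median; -0.6 kcal/mol to -0.3 kcal/mol covers eight of ten steps; this step belongs to those counted and lies at the lower edge of that span. As for a further step of this class, the barrier in the SMD model of acetonitrile is estimated as the one in the conductor-like model of acetonitrile less 0.5 kcal/mol; the margin on that is 0.2 kcal/mol, the farthest that the span runs from its median; no error of a continuum model is in that margin, only the spread of the shift. With this step's own numbers the rule reads 11.0 kcal/mol less 0.5 kcal/mol, or 10.5 kcal/mol, and the calculation in the SMD model of acetonitrile has 10.4 kcal/mol, so that 0.1 kcal/mol lies between the two, inside the margin; with nothing taken off the gap would be 0.6 kcal/mol.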